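Student: How high is the barrier of this step, and what does each level of theory do to that number?

Tutor: The bonds to make and break can be read from the reaction itself, `C[C:9](=[O:1])[O:3][C@H:2](C=O)[CH2:7]c1ccco1>>C[C:9]([OH:1])=[O:3].O=C/[CH:2]=[CH:7]/c1ccco1`: H7-O1 forms, H7-C7 breaks and C2-O3 breaks. Look at what this takes. O1 is the carbonyl oxygen of the ester group on C9, and O3 is the ester oxygen that joins C9 to C2. H7 stands on C7, the carbon that carries the furan ring, and C7 is bonded to C2, the carbon that carries the aldehyde group. So H7 has to cross from C7 to O1. C7-C2 rises to a double bond, O3-C9 rises to a double bond and C9-O1 drops to a single bond, which leaves the acid on one side and the unsaturated aldehyde on the other.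

As drawn, from left to right, this step is an ester pyrolysis (syn elimination of an acid from a carboxylic or carbonic ester).

The saddle point and the minima on both sides were optimised at B3LYP-D3(BJ)/def2-SVP. At that saddle point the reacting atoms form a ring of six atoms, and its shape is s-cis: the non-reacting carbonyl group on C2 has its oxygen on the same side of its bond to C2 as the forming double bond C7-C2. Every other level here is a single point on those geometries. Two questions are open. What does going to each other level do to the barrier, and how high is the barrier at each one? Unless something else is named, barriers are counted from the reactant at its lowest located minimum and given in electronic energy, in the gas phase, at B3LYP-D3(BJ)/def2-SVP.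

Let us take the shifts before the barriers. Begin with the two levels that stay in the geometry's family of functionals and use another basis set. From B3LYP-D3(BJ)/def2-SVP to B3LYP/6-31G(d)//B3LYP-D3(BJ)/def2-SVP the barrier, counted from the reactant at its lowest located minimum, rises by 2.3 kcal/mol (this shift includes the effect of dropping the dispersion correction); both barriers are in electronic energy in the gas phase. Beside it stands the second of the pair. From B3LYP-D3(BJ)/def2-SVP to B3LYP-D3(BJ)/6-31G(d)//B3LYP-D3(BJ)/def2-SVP the barrier, counted from the reactant at its lowest located minimum, rises by 2.2 kcal/mol; both barriers are in electronic energy in the gas phase. The next level has a different functional and a different basis set. From B3LYP-D3(BJ)/def2-SVP to M06-2X/def2-TZVP//B3LYP-D3(BJ)/def2-SVP the barrier, counted from the reactant at its lowest located minimum, rises by 7.1 kcal/mol; both barriers are in electronic energy in the gas phase. The last two levels share a further functional, in two basis sets. From B3LYP-D3(BJ)/def2-SVP to ωB97X-D/6-311+G(d,p)//B3LYP-D3(BJ)/def2-SVP the barrier, counted from the reactant at its lowest located minimum, rises by 4.9 kcal/mol; both barriers are in electronic energy in the gas phase. The second of them keeps the geometry's own basis set. From B3LYP-D3(BJ)/def2-SVP to ωB97X-D/def2-SVP//B3LYP-D3(BJ)/def2-SVP the barrier, counted from the reactant at its lowest located minimum, rises by 5.5 kcal/mol; both barriers are in electronic energy in the gas phase.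

Now for the barriers themselves. For this step, one set of structures, the saddle point and the minima on both sides as optimised at B3LYP-D3(BJ)/def2-SVP, gives a barrier in electronic energy above the reactant at its lowest located minimum in the gas phase of 45.7 kcal/mol at B3LYP-D3(BJ)/def2-SVP, 48.0 kcal/mol at B3LYP/6-31G(d), 47.9 kcal/mol at B3LYP-D3(BJ)/6-31G(d), 52.8 kcal/mol at M06-2X/def2-TZVP, 50.6 kcal/mol at ωB97X-D/6-311+G(d,p) and 51.2 kcal/mol at ωB97X-D/def2-SVP.

What energy separates the two sides of the reaction? The geometry's own level assigns the step a reaction energy of 9.1 kcal/mol at B3LYP-D3(BJ)/def2-SVP in the gas phase, in electronic energy, between the separate, relaxed molecules of the two sides. The pair in the other basis set gives a reaction energy of 5.4 kcal/mol at B3LYP/6-31G(d)//B3LYP-D3(BJ)/def2-SVP in the gas phase, in electronic energy, between the separate, relaxed molecules of the two sides and a reaction energy of 11.3 kcal/mol at B3LYP-D3(BJ)/6-31G(d)//B3LYP-D3(BJ)/def2-SVP in the gas phase, in electronic energy, between the separate, relaxed molecules of the two sides. Next stands a reaction energy of 8.4 kcal/mol at M06-2X/def2-TZVP//B3LYP-D3(BJ)/def2-SVP in the gas phase, in electronic energy, between the separate, relaxed molecules of the two sides. The last two levels give a reaction energy of 8.1 kcal/mol at ωB97X-D/6-311+G(d,p)//B3LYP-D3(BJ)/def2-SVP in the gas phase, in electronic energy, between the separate, relaxed molecules of the two sides and a reaction energy of 13.1 kcal/mol at ωB97X-D/def2-SVP//B3LYP-D3(BJ)/def2-SVP in the gas phase, in electronic energy, between the separate, relaxed molecules of the two sides.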